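The bonds to be made and broken all lie in the four-membered ring of the reactant, and the labelled reaction lays them out: `CN(C)c1ccc([C@@H:7]2[CH:4]=[CH:3][CH2:1]2)cc1>>CN(C)c1ccc(/[CH:7]=[CH:4]\[CH:3]=[CH2:1])cc1`. C7-C1 breaks. C7-C4 rises to a double bond, C3-C1 rises to a double bond, and C4-C3 drops to a single bond. No new connection between atoms appears: the four carbons stay joined in a chain that runs from C7 through C4 and C3 to C1. In the reactant, C7 bears the aryl group and one hydrogen, C4 and C3 are the two alkene carbons with one hydrogen each, and C1 is a methylene carbon. The ring is a cyclobutene, and C7 is its one stereocentre. Breaking C7-C1 opens that ring, so the product is an open chain of four carbons with two double bonds in a row, a conjugated diene. C1 ends up as the terminal methylene carbon of the diene, and C7 as an alkene carbon that still bears the aryl group and one hydrogen. The stereocentre is gone in the product, and a configured double bond takes its place: C7-C4 is drawn Z, with the aryl group on C7 and C3 on C4 standing on the same side. The aryl ring keeps its six carbons throughout, with the dimethylamino group para to C7. Neither that group nor the ring carries a labelled atom. No atom enters or leaves, so reactant and product are isomers. How high is the barrier to this ring opening?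

Energies are electronic, at B3LYP-D3(BJ)/def2-SVP; the barrier is counted from the minimum at the reactant end of the path; each number in a solvent rests on single points at the gas-phase geometries and is set against the gas phase; 0.5 kcal/mol or less counts as about the same. For this ring opening the calculation finds a barrier of 35.6 kcal/mol in the gas phase. C7 and C1 are the two ends of the bond that breaks. With the conductor-like model, acetonitrile lowers the barrier by 0.2 kcal/mol; toluene lowers it by 0.1 kcal/mol: both count as about the same as in the gas phase. C4 and C3 are the two ends of the bond that drops to a single bond. With SMD, acetonitrile raises the barrier by 0.4 kcal/mol; toluene raises it by 0.6 kcal/mol: the first counts as about the same as in the gas phase. C7-C4 and C3-C1 are the two bonds that gain double-bond character. The two continuum models part most for toluene: SMD gives a barrier 0.7 kcal/mol higher than the conductor-like model. The dimethylamino group stands on the aryl ring, outside the set of bonds that change. The charges are IAO charges. The labelled atoms are C7, C4, C3 and C1, the carbons of the cyclobutene ring as drawn; at them C7-C1 breaks, C7-C4 and C3-C1 gain double-bond character, and C4-C3 drops to a single bond. At the transition state the labelled atoms bear about as much charge, signs aside, as at the reactant end of the path. Take 100 steps computed alike whose labelled atoms bear about as much charge, signs aside, at the transition state: acetonitrile in the conductor-like model lowers the barrier in 51 of them, leaves it about the same in 33 and raises it in 16; this step is among the 33 with about the same barrier; in SMD acetonitrile leaves this step's barrier about the same.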